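Two groups catch my eye in `CO[C:3]([C+:9](Cl)[CH:5]=[CH2:1])=[CH2:4]>>CO[C:3]1=[C:9](Cl)[CH+:5][CH2:1][CH2:4]1`: a methoxy group on C3 and a chlorine on C9. Every other position on the five-carbon chain carries hydrogen. Walking along the left side, the chain runs C4, C3, C9, C5, C1. C4 is a terminal methylene carbon, double-bonded to C3. C1 is the other terminal methylene carbon, double-bonded to C5. C9 stands between the two alkene units and carries the formal positive charge as well as the chlorine.

As drawn, from left to right, this step is a 4 pi electrocyclic ring closure of a pentadienyl cation.

As a synthetic chemist I start with the two ends of the chain, C1 and C4. Each has two hydrogens and no other group. The substituents stand further in. The methoxy group is on C3, directly next to C4, and its oxygen is attached straight to that carbon. C5, next to C1, has a single hydrogen. The chlorine is on C9, the middle carbon of the chain, which is bonded to both C3 and C5.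

Now the bond changes as drawn. C1-C4 forms, and this new bond closes the ring. C1-C5 drops to a single bond. C3-C4 drops to a single bond. One bond forms in this step and none breaks, and both sides hold the same atoms, with no group coming or going.

The product, `CO[C:3]1=[C:9](Cl)[CH+:5][CH2:1][CH2:4]1`, is a ring of five carbons. Going round it, the atoms are C3, C9, C5, C1 and C4. The two former chain ends are now neighbouring ring methylene groups. The methoxy group is still on C3 and the chlorine is still on C9, and the drawn ring double bond joins exactly these two substituted carbons. The formal positive charge, drawn on C9 on the left, is drawn on C5 on the right. C5 keeps its one hydrogen and stands next to the carbon bearing the chlorine.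

Counted from the minimum at the reactant end of the path, the energies are electronic, at B3LYP-D3(BJ)/def2-SVP in the gas phase; how far a bond has come is measured by the share made of its change in Wiberg bond order from end to end of the path. The barrier comes to 5.3 kcal/mol, the reaction energy to -37.5 kcal/mol. The saddle point has C1-C4 at 2.42 Å (bond order 0.32). At the saddle point the forming bond has come 26% of its way; its class, 180 steps computed alike, has a median of 29%, with eight of ten from 21% to 43%: this step lies inside that span. Up to a reaction energy of -21.1 kcal/mol, their median, these steps make up the more downhill half, with saddle points at a median of 25%; the other half at 38%: in this class the bonds have come less far at the saddle points of the more downhill steps; this step is of the more downhill half. Beside two other classes computed alike, from the most downhill on, each with its median reaction energy and the median of how far the bonds have come at its saddle points: a [2+2] cycloaddition of a ketene with an alkyne to a cyclobutenone, 39 steps: -40.0 kcal/mol, 42%; this step's class, 180 steps: -21.1 kcal/mol, 29%; a loss of carbon dioxide from a 1,3,4-oxadiazol-2(3H)-one to a nitrile imine, 89 steps: +38.3 kcal/mol, 70%. On a next step of this step's class allow for 14 points to either side of the class's median: eight of ten or more of its steps lie within that; less far the more downhill that next step is.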